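In the reactant `c1ccc(/[CH:8]=[CH:2]\[CH2:7][O:1][CH:4]=[CH2:9])nc1` an oxygen atom, O1, links a vinyl group, C4 and C9, to an allyl chain made of C7, C2 and C8. C8 carries a pyridyl ring, joined next to the ring nitrogen, and the C2-C8 double bond is drawn cis. C9 is an unsubstituted methylene end. In the product `c1ccc([C@@H:8]([CH2:9][CH:4]=[O:1])[CH:2]=[CH2:7])nc1` C8 is a saturated stereocentre that bears the pyridyl ring, a vinyl group and the chain ending in the aldehyde. Reading the two structures against each other, C9-C8 forms and O1-C7 breaks. C4-O1 rises to a double bond, as does C7-C2. C9-C4 drops to a single bond, and C2-C8 does likewise. At the transition state the reacting atoms form a ring of six atoms in a chair shape.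

The forecaster reasoned that C8 would give up some conjugation with the pyridyl ring on the way to the saddle point, which should make the step harder. It reasoned that the ring could also stabilise partial radical or cationic character developing at C8, so that the net effect of the ring should be close to neutral. The cis alkene was expected to force the pyridyl group into a pseudo-axial place in the chair, which should add a penalty. For the reaction energy, the forecaster argued that the new aldehyde carbonyl should pay for the enol ether bonds given up. The lost conjugation between alkene and pyridine was expected to take back part of that release.

A convention comes before any energy: barriers are counted from the reactant at its lowest located minimum; unless something else is named they are given in electronic energy, in the gas phase, at ωB97M-V/def2-TZVP//B3LYP-D3(BJ)/def2-SVP. For this saddle point the calculation gives a barrier in electronic energy above the reactant at its lowest located minimum at ωB97M-V/def2-TZVP//B3LYP-D3(BJ)/def2-SVP in the gas phase that comes to 36.2 kcal/mol. The blind forecast of 30.0 kcal/mol for the barrier in electronic energy above the reactant at its lowest located minimum at ωB97M-V/def2-TZVP//B3LYP-D3(BJ)/def2-SVP in the gas phase was 6.2 kcal/mol too low. Across the step the computed balance is a reaction energy of -13.2 kcal/mol in electronic energy between the separate, relaxed molecules of the two sides at ωB97M-V/def2-TZVP//B3LYP-D3(BJ)/def2-SVP in the gas phase. On the energy of the product side, the blind forecast of -15.0 kcal/mol for the reaction energy in electronic energy between the separate, relaxed molecules of the two sides at ωB97M-V/def2-TZVP//B3LYP-D3(BJ)/def2-SVP in the gas phase was 1.8 kcal/mol too low, which counts as a hit.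

The same saddle point can be quoted with other numbers. On fixed geometries, keeping the structures of the saddle point and of the minima on both sides as B3LYP-D3(BJ)/def2-SVP gave them, the barrier in electronic energy above the reactant at its lowest located minimum in the gas phase is 30.1 kcal/mol at B3LYP-D3(BJ)/def2-SVP, 29.0 kcal/mol at B3LYP-D3(BJ)/def2-TZVP, 37.0 kcal/mol at M06-2X/6-31G(d), 36.5 kcal/mol at ωB97X-D/def2-TZVP and 36.2 kcal/mol at ωB97M-V/def2-TZVP. Taking the levels one at a time, set against B3LYP-D3(BJ)/def2-SVP, B3LYP-D3(BJ)/def2-TZVP//B3LYP-D3(BJ)/def2-SVP lowers the barrier, counted from the reactant at its lowest located minimum, by 1.1 kcal/mol, both in electronic energy in the gas phase. With another functional, set against B3LYP-D3(BJ)/def2-SVP, M06-2X/6-31G(d)//B3LYP-D3(BJ)/def2-SVP raises the barrier, counted from the reactant at its lowest located minimum, by 7.0 kcal/mol, both in electronic energy in the gas phase. In turn, set against B3LYP-D3(BJ)/def2-SVP, ωB97X-D/def2-TZVP//B3LYP-D3(BJ)/def2-SVP raises the barrier, counted from the reactant at its lowest located minimum, by 6.5 kcal/mol, both in electronic energy in the gas phase. The medium is varied next: going from the gas phase to a conductor-like polarizable continuum model of acetonitrile at B3LYP-D3(BJ)/def2-SVP, in electronic energy, lowers the barrier, counted from the reactant at its lowest located minimum, by 1.7 kcal/mol. With the other acetonitrile model, going from the gas phase to the SMD (solvation model based on density) continuum model of acetonitrile at B3LYP-D3(BJ)/def2-SVP, in electronic energy, lowers the barrier, counted from the reactant at its lowest located minimum, by 1.1 kcal/mol. For toluene, going from the gas phase to a conductor-like polarizable continuum model of toluene at B3LYP-D3(BJ)/def2-SVP, in electronic energy, moves the barrier, counted from the reactant at its lowest located minimum, by 0.8 kcal/mol, which counts as about the same. Finally, going from the gas phase to the SMD (solvation model based on density) continuum model of toluene at B3LYP-D3(BJ)/def2-SVP, in electronic energy, moves the barrier, counted from the reactant at its lowest located minimum, by 0.4 kcal/mol, which counts as about the same.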